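Take the ring as drawn in `CN1[CH2:4][CH:6]=[C:1](C(F)F)[CH2:3]1`. The ring nitrogen carries a methyl group and is flanked by two methylene carbons, C4 and C3. C3 is bonded to C1, the alkene carbon that bears the difluoromethyl group. C4 is bonded to C6, the other alkene carbon, which carries a single hydrogen. So both carbons that give up a hydrogen are attached to the nitrogen, and the fluorinated group stands next to C3 and two carbons away from C4.

The step drawn here, read from left to right, is a loss of dihydrogen from a five-membered ring (a 1,4-elimination across the ring).

Going from `CN1[CH2:4][CH:6]=[C:1](C(F)F)[CH2:3]1` to `Cn1[cH:4][cH:6][c:1](C(F)F)[cH:3]1` and dihydrogen, H4-C4 and C3-H3 break, and H4-H3 is the new bond. In the ring, C4-C6 rises to a double bond, C1-C3 rises to a double bond, and C6-C1 drops to a single bond. When I read a result like this, I want one number first: how high is the saddle point that carries all of these changes? And how much of that number hangs on the method, with the structures left alone?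

Unless something else is named, an energy here is an electronic energy at ωB97M-V/def2-TZVP on geometries from B3LYP-D3(BJ)/def2-SVP in the gas phase, and a barrier is counted from the reactant at its lowest located minimum. For this ring, the calculation arrives at a barrier in electronic energy above the reactant at its lowest located minimum at ωB97M-V/def2-TZVP//B3LYP-D3(BJ)/def2-SVP in the gas phase that comes to 48.3 kcal/mol.

What does the very same saddle point cost under the other methods on hand? Keeping the structures of the saddle point and of the minima on both sides as B3LYP-D3(BJ)/def2-SVP gave them, the barrier in electronic energy above the reactant at its lowest located minimum in the gas phase is 46.0 kcal/mol at B3LYP-D3(BJ)/def2-SVP, 50.6 kcal/mol at B3LYP/6-31G(d), 49.1 kcal/mol at B3LYP-D3(BJ)/6-31G(d), 46.9 kcal/mol at B3LYP-D3(BJ)/def2-TZVP and 48.3 kcal/mol at ωB97M-V/def2-TZVP.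

One of these methods supplied the geometries, and the others can be read against it. How far does each one sit from it? Set against B3LYP-D3(BJ)/def2-SVP, B3LYP/6-31G(d)//B3LYP-D3(BJ)/def2-SVP raises the barrier, counted from the reactant at its lowest located minimum, by 4.6 kcal/mol, both in electronic energy in the gas phase. Next, set against B3LYP-D3(BJ)/def2-SVP, B3LYP-D3(BJ)/6-31G(d)//B3LYP-D3(BJ)/def2-SVP raises the barrier, counted from the reactant at its lowest located minimum, by 3.1 kcal/mol, both in electronic energy in the gas phase. Then, set against B3LYP-D3(BJ)/def2-SVP, B3LYP-D3(BJ)/def2-TZVP//B3LYP-D3(BJ)/def2-SVP moves the barrier, counted from the reactant at its lowest located minimum, by 0.9 kcal/mol, which counts as about the same, both in electronic energy in the gas phase.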